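Bonds to make in `COB(OC)/[CH:5]=[CH:2]/[CH:9]=[CH2:8].CC(=O)[C:1]#[CH:4]>>COB(OC)[C@H:5]1[CH:2]=[CH:9][CH2:8][CH:4]=[C:1]1C(C)=O`: C8-C4 and C5-C1. As drawn, from left to right, this step is a Diels-Alder reaction with an alkyne as the dienophile. Turning an acyl group about its bond to the alkyne carbon can give more than one saddle point, and only one of them is given here, so its barrier is not shown to be the lowest; in a check of twelve reactions of ester and ketone alkynes (b3lyp-d3bj with def2-svp, three starts each, one group turned) two or three were found, the next about as high as the lowest on ten. The diene `[CH2:8]=[CH:9]/[CH:2]=[CH:5]/B(OC)OC` is a butadiene with a dimethoxyboryl group on its end carbon C5, the boron bonded to C5 and to two methoxy groups. Its other end, C8, is a methylene end, and C2 and C9 are the inner carbons. The alkyne `[CH:4]#[C:1]C(C)=O` is a methyl ketone with its carbonyl carbon on C1, and C4 is the terminal carbon, bearing hydrogen. C8 bonds to C4, and C5 bonds to C1. C2-C5 drops to a single bond, as does C8-C9. C9-C2 rises to a double bond, and C4-C1 goes from triple to double. The product `COB(OC)[C@H:5]1[CH:2]=[CH:9][CH2:8][CH:4]=[C:1]1C(C)=O` has a new six-membered carbon ring. C5 is now a stereocentre bearing boron and one hydrogen, next to C1, which bears the acetyl group. C8 is now a ring methylene, and C4 keeps its hydrogen. The geometries come from B3LYP-D3(BJ)/def2-SVP; the barriers, electronic energies in the gas phase, count from the separated molecules. This step's barrier reads 8.8 kcal/mol at B3LYP-D3(BJ)/def2-SVP and 13.0 kcal/mol at B3LYP-D3(BJ)/def2-TZVP, a move by +4.2 kcal/mol. In its class 377 steps are computed alike, median move +2.9 kcal/mol; between +2.1 kcal/mol and +4.0 kcal/mol fall eight of ten moves: this step lies over the upper end of that span. The B3LYP-D3(BJ)/def2-TZVP barrier of a next step computed alike is estimated from its B3LYP-D3(BJ)/def2-SVP barrier by adding the class's median, and 1.1 kcal/mol is the allowance: eight of ten or more of the counted steps lay inside. The bare distance between this step's two barriers is 4.2 kcal/mol; the sum with the median is 11.7 kcal/mol, 1.3 kcal/mol the distance left: outside the allowance. This step belongs to the 377 steps counted.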